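What can be settled before any energy is brought in? Start with the atoms that must react. In `CCC(=O)c1ccc([C:8]#[N+:2][S-:9])cc1.Cl[C:5]#[CH:7]>>CCC(=O)c1ccc(-[c:8]2[n:2][s:9][cH:7][c:5]2Cl)cc1` the carbon C8 carries the aryl ring and is joined through N2 to S9, which carries nothing further. N2 bears the formal positive charge and S9 the formal negative one. On the other molecule, `[CH:7]#[C:5]Cl`, C5 bears the chlorine and C7 bears the hydrogen, with a triple bond between them.

Which bonds have to form? C8-C5 forms and S9-C7 forms, and these two new bonds are the same in every member. The drawn product holds a five-membered ring of three carbons, one nitrogen and one sulfur, with the aryl ring on one carbon and the chlorine on the next.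

What differs, then? One group only, and it sits on the aryl ring, at the carbon opposite the one that holds C8. In no member does it stand on a reacting atom or next to one. Sorted by the atom that ties the group to the ring, the seven members fall into three sets. Propanoyl and trifluoroacetyl are tied through a carbonyl carbon. Acetoxy, methoxycarbonyloxy and trifluoromethoxy are tied through oxygen. In acetoxy and methoxycarbonyloxy that oxygen also carries a carbonyl group, and in trifluoromethoxy it carries a carbon with three fluorines. Methoxymethyl and cyclopropyl are tied through a saturated carbon: a methylene carrying the methoxy oxygen in one, a member of a three-membered ring in the other. Set `O=C(c1ccc(C#[N+][S-])cc1)C(F)(F)F` beside `[S-][N+]#Cc1ccc(C2CC2)cc1` to see the contrast in the atom on the ring.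

Can a group on that distant carbon touch the barrier at all? The forecaster reasoned that the group could act only through the aromatic ring. The forecaster reasoned that it would tune how electron-rich the dipole is. The forecaster thought that the main interaction would run from the filled orbital of the dipole to the empty orbital of the alkyne. A donor on the ring should then raise that filled orbital and should bring the barrier down. An acceptor should pull density away from C8 and S9 and should push the barrier up. The forecaster judged that cyclopropyl would be a genuine donor and would give the lowest barrier. Methoxymethyl was thought to be nearly neutral and should come next. The forecaster reasoned that lone pair donation would partly offset the withdrawing ester in acetoxy and methoxycarbonyloxy. It judged that methoxycarbonyloxy would withdraw somewhat harder and would come behind acetoxy. Trifluoromethoxy should come next as an inductive acceptor. The forecaster expected the two ketones to stand at the top, with propanoyl withdrawing moderately and trifluoroacetyl giving the highest barrier of all.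

How high is the climb in each member? What follows is electronic energy at ωB97M-V/def2-TZVP on geometries from B3LYP-D3(BJ)/def2-SVP in the gas phase wherever nothing else is named, with each barrier counted from the separated molecules. The blind forecast that the barriers would rise in the order the cyclopropyl member, the methoxymethyl member, the acetoxy member, the methoxycarbonyloxy member, the trifluoromethoxy member, the propanoyl member and the trifluoroacetyl member stays open: the calculation does not settle it: in rising order of the barrier in electronic energy above the separated molecules at ωB97M-V/def2-TZVP//B3LYP-D3(BJ)/def2-SVP in the gas phase: the trifluoroacetyl member, 11.9 kcal/mol, and the trifluoromethoxy member, 12.1 kcal/mol, and the propanoyl member, 12.2 kcal/mol, and the acetoxy member, 12.3 kcal/mol, and the methoxycarbonyloxy member, 12.3 kcal/mol, and the methoxymethyl member, 12.3 kcal/mol, and the cyclopropyl member, 12.5 kcal/mol, about the same.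

How wide is the whole spread? The seven barriers span a range of 0.6 kcal/mol between the lowest and the highest value of the barrier in electronic energy above the separated molecules at ωB97M-V/def2-TZVP//B3LYP-D3(BJ)/def2-SVP in the gas phase in the series.

What else changes from member to member? The next quantity to ask about is the reaction energy, and each member has to be taken in turn. Start with the ketone carrying three fluorines, where the calculation has a reaction energy of -92.5 kcal/mol in electronic energy between the separate, relaxed molecules of the two sides at ωB97M-V/def2-TZVP//B3LYP-D3(BJ)/def2-SVP in the gas phase for the trifluoroacetyl member. Next to it stands a reaction energy of -91.3 kcal/mol in electronic energy between the separate, relaxed molecules of the two sides at ωB97M-V/def2-TZVP//B3LYP-D3(BJ)/def2-SVP in the gas phase for the trifluoromethoxy member. Then comes a reaction energy of -91.2 kcal/mol in electronic energy between the separate, relaxed molecules of the two sides at ωB97M-V/def2-TZVP//B3LYP-D3(BJ)/def2-SVP in the gas phase for the propanoyl member. Of the oxygen-tied groups with a carbonyl, one brings a reaction energy of -90.8 kcal/mol in electronic energy between the separate, relaxed molecules of the two sides at ωB97M-V/def2-TZVP//B3LYP-D3(BJ)/def2-SVP in the gas phase for the acetoxy member. The other brings a reaction energy of -90.5 kcal/mol in electronic energy between the separate, relaxed molecules of the two sides at ωB97M-V/def2-TZVP//B3LYP-D3(BJ)/def2-SVP in the gas phase for the methoxycarbonyloxy member. On the saturated carbons the calculation has a reaction energy of -90.2 kcal/mol in electronic energy between the separate, relaxed molecules of the two sides at ωB97M-V/def2-TZVP//B3LYP-D3(BJ)/def2-SVP in the gas phase for the methoxymethyl member. The three-membered ring brings a reaction energy of -89.6 kcal/mol in electronic energy between the separate, relaxed molecules of the two sides at ωB97M-V/def2-TZVP//B3LYP-D3(BJ)/def2-SVP in the gas phase for the cyclopropyl member.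

And the geometry of the saddle point? What has to be known is how far apart the reacting atoms still stand there. The optimised structure of one ketone has lengths of 2.38 Å for C8-C5 and 2.67 Å for S9-C7 at the transition state of the trifluoroacetyl member. The three-membered ring gives lengths of 2.38 Å for C8-C5 and 2.66 Å for S9-C7 at the transition state of the cyclopropyl member. The methylene-tied group gives lengths of 2.37 Å for C8-C5 and 2.66 Å for S9-C7 at the transition state of the methoxymethyl member.

Distances leave one question open, and that question needs a definition. Bond orders are Wiberg bond orders in the IAO basis, at B3LYP-D3(BJ)/def2-SVP. How much of each new bond exists at the saddle point? C8-C5 has made 18% of its change in bond order at the transition state of the trifluoroacetyl member, and S9-C7 has made 21% of its change in bond order. At the transition state of the trifluoroacetyl member, S9-C7 and C8-C5 are about equally far along. Now the other kind of group, on a saturated carbon. C8-C5 has made 17% of its change in bond order at the transition state of the cyclopropyl member, and S9-C7 has made 21% of its change in bond order. At the transition state of the cyclopropyl member, S9-C7 and C8-C5 are about equally far along.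

Where, finally, does the saddle point stand on the path from the two molecules to the ring? The transition state is early in all seven members.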